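The 2-fluorophenyl member: `COC(=O)[C:6]1=[C:2](c2ccccc2F)[N:1](C)[C:4](=[O:8])[C:3]1=[O:9]>>COC(=O)[C:6](/[C:2](c1ccccc1F)=[N:1]/C)=[C:3]=[O:9].[C-:4]#[O+:8]`. The chloro member: `COC(=O)[C:6]1=[C:2](Cl)[N:1](C)[C:4](=[O:8])[C:3]1=[O:9]>>COC(=O)[C:6](/[C:2](Cl)=[N:1]/C)=[C:3]=[O:9].[C-:4]#[O+:8]`. Taken from left to right as drawn, each of the two reactions is a loss of carbon monoxide from a pyrrole-2,3-dione to an imidoylketene.

One group separates the two structures: the 2-fluorophenyl member carries a 2-fluorophenyl group where the chloro member carries a chlorine atom. The left-hand side of each reaction is one molecule with a five-membered ring. Its ring atoms are N1, C2, C6, C3 and C4; N1 bears a methyl group, C6 a methyl ester group, C3 the carbonyl oxygen O9 and C4 the carbonyl oxygen O8. The right-hand side of each reaction is two molecules: an open chain and carbon monoxide. Gone in both members are N1-C4 and C4-C3, so the ring is open and C4 is bonded to O8 alone. The right-hand side holds no bond between atoms that are unbonded on the left-hand side. N1-C2 is drawn single on the left-hand side and double on the right-hand side, C6-C2 double and then single, C3-C6 single and then double, and C4-O8 double and then triple. The changed group stands on C2 on both sides. C2 is an atom whose bonds change, at N1-C2 and C6-C2, and it is an end of neither broken bond. In the chloro member the chlorine is bonded directly to C2. In the 2-fluorophenyl member C2 is bonded to a carbon of the benzene ring, and the fluorine, further off, stands on the neighbouring ring carbon.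

The level B3LYP-D3(BJ)/def2-SVP and electronic energy are common to the four reaction energies; either member's reaction energy is a difference between the separate, relaxed molecules of the two sides: right-hand side less left-hand side; which member has the lower, that is the more negative, reaction energy is said only for differences above 1.0 kcal/mol; the same structures, those optimised in the gas phase, are used in both media. The 2-fluorophenyl member's reaction energy in the gas phase amounts to 39.1 kcal/mol, the chloro member's to 32.0 kcal/mol; the chloro member's reaction energy is the lower of the two, by 7.1 kcal/mol. In a conductor-like polarizable continuum model of toluene the reaction energy of the 2-fluorophenyl member is 42.2 kcal/mol and that of the chloro member 34.3 kcal/mol: a difference of 7.9 kcal/mol, and the chloro member lies lower. Run the chloro member's reaction forwards and the 2-fluorophenyl member's backwards, on paper: the energy of that exchange is the chloro member's reaction energy less the 2-fluorophenyl member's. The 2-fluorophenyl member's reaction energy shifts by +3.1 kcal/mol between the gas phase and the conductor-like model of toluene; the chloro member's shifts by +2.3 kcal/mol; that takes the difference from -7.1 kcal/mol to -7.9 kcal/mol: a change of 0.8 kcal/mol. For this class the count runs over 252 pairs, which draw on 158 reactions: the median sizes are 2.4 kcal/mol for the shift of a reaction energy and 0.4 kcal/mol for the change of a difference; in eight pairs out of ten the change stays at 0.8 kcal/mol or less; for the 196 pairs that can be ranked in the gas phase, the ranking in the conductor-like model of toluene is the same in 182, reversed in none and too close to call in 14; the pairs counted for the class include this pair. Given a further pair from this class, no correction is applied: the difference in the gas phase is taken over in the conductor-like model of toluene, and eight times out of ten that misses by 0.8 kcal/mol or less; the ranking is kept in 182 of 196 ranked pairs; for a single reaction energy the median shift is 2.4 kcal/mol: at least twice a difference's 0.4 kcal/mol; the 0.8 kcal/mol reflects how the differences scatter, not how accurate the continuum model is. This pair's own difference changes by 0.8 kcal/mol between the two settings, within the rule's 0.8 kcal/mol; the chloro member stays the lower member, in the gas phase and in the conductor-like model of toluene.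

How often such an estimate holds was counted on some computed cases of the class; for further cases it may hold less often.

On the same geometries the more reliable ωB97M-V/def2-TZVP gives gas-phase reaction energies of +28.4 kcal/mol for the 2-fluorophenyl member and +24.3 kcal/mol for the chloro member.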